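Start with what is drawn. The reactant `CC([C:3](N)=[O:8])[CH:7]([NH2:2])[CH2:5]O` is a short chain. C3 is the carbon of a primary amide, double-bonded to O8 and carrying an amino group. Next to it sits a carbon with a methyl group, and that carbon is joined to C7. C7 carries the amine nitrogen N2, which holds H2, and it also carries the hydroxymethyl carbon C5. The product is `[H]/[N:2]=[CH:7]/C(C)[C:3](N)([OH:8])[CH2:5]O`. To get there, the C7-C5 bond breaks and the C5-C3 bond forms, so the hydroxymethyl group changes its place on the chain. The N2-H2 bond breaks and the O8-H2 bond forms, so the hydrogen goes from the amine to the carbonyl oxygen. C7-N2 rises to a double bond, and C3-O8 drops to a single bond. The reacting atoms form a ring of six atoms at the transition state.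

What would one expect from the structures alone? The forecaster reasoned that the carbon shift runs through a tight four-centre arrangement with poor overlap to both partners. It reasoned that the amide gives up its conjugation when C3 takes on a fourth substituent. The product was expected to sit above the reactant, so the forecaster expected a very high barrier. Since the product should be the less stable side, the forecaster judged that the transition state would be late. On the hydrogen, the forecaster argued that O8 would pull H2 toward itself as C5 begins to bond to C3, so that O8-H2 would change before N2-H2. The forecaster thought that the carbon shift must make an alkoxide-like oxygen before the hydrogen could move, so it expected a path in two stages through one transition state.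

Now follow the path itself. Two conventions come in here: what follows is electronic energy at B3LYP-D3(BJ)/def2-SVP in the gas phase wherever nothing else is named, with each barrier counted from the minimum at the reactant end of the path, and by bond order is meant the Wiberg bond order in the IAO basis.

The place to look at the start of the stretch is the carbon-carbon bond that has to go, and the hydrogen still sitting on nitrogen. In the computed path, 1% into the stretch of the path in which the bonds change, the electronic energy at B3LYP-D3(BJ)/def2-SVP in the gas phase stands at 23.7 kcal/mol above the minimum at the reactant end of the path; C5-C3 is 2.58 Å long (bond order 0.01), O8-H2 is 1.99 Å long (0.04), C7-C5 is 1.79 Å long (0.86), N2-H2 is 1.02 Å long (0.88).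

From there, keep an eye on where C5 stands between its two carbon partners, and on which heteroatom H2 is closer to. At the top of the profile, 60% into that stretch the energy stands at 74.3 kcal/mol; C5-C3 is 2.08 Å long (bond order 0.49), O8-H2 is 1.65 Å long (0.15), C7-C5 is 2.49 Å long (0.17), N2-H2 is 1.06 Å long (0.74). As for the position of that top, the transition state lies at 60% of the stretch of the path in which the bonds change.

How high is the climb? The path's own level gives a barrier of 74.3 kcal/mol in electronic energy above the minimum at the reactant end of the path at B3LYP-D3(BJ)/def2-SVP in the gas phase. A single-point energy on the same geometries yields a barrier of 79.7 kcal/mol in electronic energy above the minimum at the reactant end of the path at ωB97M-V/def2-TZVP//B3LYP-D3(BJ)/def2-SVP in the gas phase. On the height, the blind forecast of 65.0 kcal/mol for the barrier in electronic energy above the minimum at the reactant end of the path at B3LYP-D3(BJ)/def2-SVP in the gas phase lies 9.3 kcal/mol under the calculated value.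

Do the carbon shift and the hydrogen transfer go one after the other? In the sequence of changes, along the path O8-H2 lags behind C7-C5, and along the path N2-H2 lags behind C7-C5. For the two bonds to H2 the markers are these: O8-H2 is half changed at 81% of the stretch of the path in which the bonds change, and N2-H2 is half changed at 81% of that stretch. The blind forecast that O8-H2 would change before N2-H2 along the path stays open: the calculation does not settle it.

Regarding where the saddle point sits among the bond changes, the forecast that the transition state would be late does not hold: judged by how far the bond changes have come, the transition state is central. Finally, the course of the path as a whole: the forecast that the path would run in two stages does not hold: along the path the bonds change in one stage.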